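A: Here are the drawn structures: `C1(C(=O)O[C@](C1)(CO)COC(=O)C[CH:9](C(C)C)C(C)C)=C(C)C.c1cc2c(C(=O)[N:6](C2=O)[O:8])cc1>>C(C[C:9](C(C)C)C(C)C)(=O)OC[C@]1(OC(=O)C(C1)=C(C)C)CO.c12ccccc2C([N:6]([OH:8])C1=O)=O`.

B: What can be read off them?

A: C9 carries H9, two isopropyl groups and a methylene joined to the ester carbonyl. O8 is bonded to N6 in the phthalimide oxyl and carries the unpaired electron. C9-H9 breaks and H9-O8 forms. In kind, the step is a hydrogen atom transfer to the phthalimide N-oxyl radical.

B: What would someone reason from that alone?

A: The forecaster had the drawings, the changing bonds, the method and the questions, and no number. It reasoned that the radical at C9 would lack conjugation with the ester group and would gain only ordinary tertiary stabilisation. It thought the ester group would pull mildly on electrons and slightly disfavour attack by an electrophilic oxyl radical. The forecaster judged the tertiary carbon-hydrogen bond to be stronger than the oxygen-hydrogen bond formed, which would make the step uphill.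

B: And the two isopropyl groups?

A: They might weaken the bond slightly, but they should hinder the approach of the planar radical to H9.

B: What would that mean for the barrier?

A: The forecaster reasoned that the uphill energy and the hindered approach would both add to the intrinsic barrier.

B: And the transition state?

A: The forecaster expected a late transition state because the step should be uphill. It guessed that H9 would lie slightly nearer O8 than C9 and that C9-H9 would be stretched.

B: How are the energies to be read?

A: Throughout, the scale is gas-phase electronic energy, from the complex of the two partners. A neural network potential named OrbMol v2 yielded both geometries and energies. The potential aims to copy ωB97M-V/def2-TZVPD. Every electronic energy includes a correction from a small network taught on similar steps at the potential's target DFT level.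

B: How high is the step?

A: The calculation yields a 24.1 kcal/mol barrier. The blind forecast of 16.0 kcal/mol for the barrier proved 8.1 kcal/mol too low. The barrier is counted from one arrangement and conformer of the partners, and a lower one is not ruled out.

B: And the reaction energy?

A: Beside the barrier stands a 13.5 kcal/mol reaction energy, between the minima at either end, the products staying together as one complex.

B: How long is N6-O8?

A: The optimised structures have N6-O8 of length 1.25 Å at the reactant end of the path, N6-O8 measuring 1.33 Å at the saddle and N6-O8 measuring 1.36 Å at the product end of the path.

B: Now the breaking bond.

A: Here the computed geometries show C9-H9 measuring 1.09 Å in the path's first minimum and C9-H9 measuring 1.32 Å in the transition state. The guess of 1.32 Å for C9-H9 was right to the printed digit.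

B: And the forming bond?

A: For that bond the calculation returns an H9-O8 distance of 0.98 Å at the end of the path and H9-O8 measuring 1.23 Å in the transition structure. The forecast of 1.19 Å for H9-O8 ended up 0.04 Å too short. Zero-point energy is missing from the electronic energies, and a hydrogen moves in this step.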